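Four bonds change in `C[N:1](C)[CH2:7][NH:5][OH:9]>>C[N:1](C)[NH:5][CH2:7][OH:9]`. The reactant is drawn as a methylene group held between a dimethylamino nitrogen and the nitrogen of a hydroxylamine unit; the product is drawn as a hydrazine whose secondary nitrogen bears a hydroxymethyl group. C7-N1 breaks and N5-O9 breaks, while N1-N5 forms and C7-O9 forms. The reacting atoms make up a ring of four atoms at the transition state.

Atom by atom, the IAO charge, at B3LYP-D3(BJ)/def2-SVP, in e at the reactant end of the path, then at the transition state, then at the product end: N1 -0.23, -0.14, -0.15; C7 -0.03, 0.05, 0.08; O9 -0.44, -0.75, -0.52; N5 -0.23, -0.25, -0.32. O9 is the hydroxyl oxygen, bonded to the hydroxylamine nitrogen in the reactant and to the methylene carbon in the product, and the calculation finds that O9 is more negative at the transition state than at either end of the path: by 0.31 e than at the reactant end, by 0.23 e than at the product end. Summed without regard to sign, the charge on the labelled atoms is larger at the transition state than at either end of the path.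

Again reactant end, transition state, product end of the path: the Wiberg orders (IAO basis, at B3LYP-D3(BJ)/def2-SVP) of the bonds that change: N1-N5 0.05, 0.59, 1.01; C7-O9 0.02, 0.28, 1.00; C7-N1 1.03, 0.61, 0.01; N5-O9 0.99, 0.30, 0.05. N5-O9 is the nitrogen-oxygen bond of the hydroxylamine unit and C7-O9 is the bond that ties the hydroxyl group to the methylene carbon; of the bonds that form or break, N5-O9, which breaks, has come furthest at the transition state, 73% of its change in bond order, and C7-O9, which forms, least, 27%. The Wiberg orders of an atom's own changing bonds, summed at the reactant end of the path, then at the transition state, then at the product end: O9 (C7-O9 and N5-O9): 1.01, 0.58, 1.05, with its lowest value at the transition state. Where a labelled atom with two or more changing bonds is more negative at the transition state than at either end of the path, the sum of these bonds' orders is lowest at the transition state, by 0.10 or more against both ends, in 95 of every 100 such atoms in the steps computed for this set as this one was, neither lowest nor highest by that much in 5, and highest in 0; O9 belongs to the 95 with the lowest sum at the transition state. For the passage of the hydroxyl group from nitrogen to carbon, with the dimethylamino group going from carbon to nitrogen in the same step, the computed path has a 76.8 kcal/mol barrier in electronic energy above the minimum at the reactant end of the path at ωB97M-V/def2-TZVP//B3LYP-D3(BJ)/def2-SVP in the gas phase.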